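In the step as drawn, `C=C/[CH:6]=[C:8](C(C)(C)C)\[CH:2]=[CH:7]/[CH3:9]>>C=C[CH2:6]/[C:8](C(C)(C)C)=[CH:2]\[CH:7]=[CH2:9]`, H9 sits on the methyl carbon C9, which is bonded to C7. C7 is joined to C2 and C2 to C8. C8 carries a tert-butyl group and a double bond to C6, and C6 bears a vinyl group.

What changes? The H9-C9 bond breaks and the H9-C6 bond forms. C9-C7 rises to a double bond, C2-C8 rises to a double bond, C7-C2 drops to a single bond and C8-C6 drops to a single bond.

As drawn, from left to right, this step is a [1,5]-sigmatropic hydrogen shift.

What should this cost? The forecaster reasoned that the product would lose one unit of conjugation. It also reasoned that a disubstituted double bond would give way to a terminal one. Against this, the forecaster thought that the product would recover part of an energy cost of the tert-butyl group on C8. The forecaster concluded that the step would run uphill. For the climb, the forecaster expected the vinyl group on C6 to give the delocalized transition state extra stabilization. The reactant's energy cost should also be partly released on the way up, and both effects should lower the barrier.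

How high is the climb? Energies are given in electronic energy at ωB97M-V/def2-TZVP//B3LYP-D3(BJ)/def2-SVP in the gas phase and a barrier is counted from the reactant at its lowest located minimum, unless something else is named. The calculation finds a barrier of 42.8 kcal/mol in electronic energy above the reactant at its lowest located minimum at ωB97M-V/def2-TZVP//B3LYP-D3(BJ)/def2-SVP in the gas phase. The blind forecast of 34.0 kcal/mol for the barrier in electronic energy above the reactant at its lowest located minimum at ωB97M-V/def2-TZVP//B3LYP-D3(BJ)/def2-SVP in the gas phase lies 8.8 kcal/mol under the calculated value.

What does the kind of energy do to that figure? Zero-point energy brings a barrier of 39.9 kcal/mol in electronic energy with zero-point energy above the reactant at its lowest located minimum at ωB97M-V/def2-TZVP//B3LYP-D3(BJ)/def2-SVP in the gas phase. Enthalpy brings a barrier of 39.2 kcal/mol in enthalpy above the reactant at its lowest located minimum at ωB97M-V/def2-TZVP//B3LYP-D3(BJ)/def2-SVP in the gas phase. The harmonic treatment of free energy brings a barrier of 41.0 kcal/mol in free energy (harmonic, 1 atm) above the reactant at its lowest located minimum at ωB97M-V/def2-TZVP//B3LYP-D3(BJ)/def2-SVP in the gas phase.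

The treatment of low modes after Grimme places each vibration's entropy between that of a harmonic oscillator and that of a free rotor, the softer the vibration the closer to the rotor, while zero-point energy and enthalpy stay harmonic. With the low modes handled that way, free energy comes to a barrier of 40.7 kcal/mol in free energy (low modes after Grimme, 1 M) above the reactant at its lowest located minimum at ωB97M-V/def2-TZVP//B3LYP-D3(BJ)/def2-SVP in the gas phase.

What do other levels say on the same geometries? The barrier in electronic energy above the reactant at its lowest located minimum in the gas phase, always with the saddle point and the minima on both sides as optimised at B3LYP-D3(BJ)/def2-SVP, comes to 38.9 kcal/mol at B3LYP-D3(BJ)/def2-SVP, 40.5 kcal/mol at B3LYP-D3(BJ)/def2-TZVP, 43.0 kcal/mol at M06-2X/def2-TZVP, 42.6 kcal/mol at ωB97X-D/def2-TZVP and 42.8 kcal/mol at ωB97M-V/def2-TZVP.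

What do continuum surroundings do to the climb? With the polar medium, going from the gas phase to the SMD (solvation model based on density) continuum model of acetonitrile at B3LYP-D3(BJ)/def2-SVP, in electronic energy, moves the barrier, counted from the reactant at its lowest located minimum, by 0.2 kcal/mol: the two values count as about the same. With the second medium, going from the gas phase to the SMD (solvation model based on density) continuum model of toluene at B3LYP-D3(BJ)/def2-SVP, in electronic energy, moves the barrier, counted from the reactant at its lowest located minimum, by 0.2 kcal/mol: the two values count as about the same.

Where does the step lead? The same path shows a reaction energy of 2.1 kcal/mol in electronic energy between the minima at the two ends of the path at ωB97M-V/def2-TZVP//B3LYP-D3(BJ)/def2-SVP in the gas phase. The step also has a reaction energy of 4.5 kcal/mol in electronic energy between the reactant and the product, each at its lowest located minimum at ωB97M-V/def2-TZVP//B3LYP-D3(BJ)/def2-SVP in the gas phase. The blind forecast of 4.0 kcal/mol for the reaction energy in electronic energy between the reactant and the product, each at its lowest located minimum at ωB97M-V/def2-TZVP//B3LYP-D3(BJ)/def2-SVP in the gas phase lies 0.5 kcal/mol under the calculated value and counts as a hit.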